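`C/[N:9]=[CH:4]/[O:6][C:5](=O)c1ccccc1`

Bonds to make and break, by label: N9-C5 and O6-C5, in `C/[N:9]=[CH:4]/[O:6][C:5](=O)c1ccccc1>>C[N:9]([CH:4]=[O:6])[C:5](=O)c1ccccc1`. The step drawn here, read from left to right, is a Mumm rearrangement. Reactant for my notes: `C/[N:9]=[CH:4]/[O:6][C:5](=O)c1ccccc1`. N9 carries a methyl group and is joined by a double bond to C4. C4 has one hydrogen, and its third partner is O6. O6 is bonded in turn to C5, the carbonyl carbon of a benzoyl group, and C5 also bears the phenyl ring. N9, C4, O6 and C5 make an open chain, with N9 at one end and C5 at the other. The new bond joins those two ends: N9-C5 forms and O6-C5 breaks, with C5 passing from O6 to N9. In the same step, C4-O6 rises to a double bond and C4-N9 drops to a single bond. Product: `C[N:9]([CH:4]=[O:6])[C:5](=O)c1ccccc1`. N9 now has three carbon partners: the methyl carbon, C4 and C5. C4 is a formyl carbon with O6 as its carbonyl oxygen, which makes the product an imide, with a formyl and a benzoyl group on one nitrogen. Barriers are heights above the reactant at its lowest located minimum; the structures are the gas-phase ones throughout, and a solvent model is laid on them in single-point calculations; the level is B3LYP-D3(BJ)/def2-SVP throughout, and the kind of energy is electronic. From a conductor-like polarizable continuum model of acetonitrile to the SMD (solvation model based on density) continuum model of acetonitrile this step's barrier goes from 22.1 kcal/mol to 21.6 kcal/mol; the shift with the change of model is -0.5 kcal/mol. Among the steps counted for the class, 155 in all, this change of model moves the barrier by -0.5 kcal/mol in the median; -0.8 kcal/mol to -0.3 kcal/mol covers eight of ten steps; this step is one of the counted; it lies within that span. If a further step of this class is in question, the class's rule gives that step's barrier in the SMD model of acetonitrile as the one in the conductor-like model of acetonitrile less 0.5 kcal/mol; the margin that goes with the estimate is 0.3 kcal/mol, the span's greatest distance from the median; the margin is on the shift alone, not on how true either model is; with 0.3 kcal/mol of margin on 0.5 kcal/mol, eight cases of ten share the sign of the shift, while its size runs from -0.8 kcal/mol to -0.3 kcal/mol. Put to this step, the rule gives 22.1 kcal/mol less 0.5 kcal/mol, or 21.6 kcal/mol: to the tenth the barrier computed in the SMD model of acetonitrile; without the 0.5 kcal/mol of the rule the gap is 0.5 kcal/mol.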